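Exam question: what course does the step `COC[C:7](=[O:4])[CH:2]=[C:9]=[O:5].C[C:1]#[C:3]C>>COC[c:7]1[o:4][c:1](C)[c:3](C)[c:9](=[O:5])[cH:2]1` take, and how high is its barrier?

In the first partner, C7 carries a methoxymethyl group and a double bond to O4. C7 is also bonded to C2, which bears one hydrogen and a double bond to C9, and C9 has a double bond to O5. In the second partner, C1 and C3 share a triple bond, and each carries a methyl group. The drawn product holds a six-membered ring. Two bonds form to close it: O4-C1 and C9-C3. O5 stays outside the ring as a carbonyl oxygen on C9, and the methoxymethyl group stays on C7.

As drawn, from left to right, this step is a [4+2] cycloaddition of an alpha-oxoketene with an alkyne to a 4H-pyran-4-one.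

The forecaster reasoned that C9 would be the most electrophilic site in the system because it sat at a cumulated double bond next to a carbonyl group. The forecaster judged the alkyne mildly nucleophilic at both carbons. First contact should therefore come between C3 and C9, with partial positive character building on C1 for O4 to capture. The forecaster expected C9-C3 to change ahead of O4-C1. The forecaster assumed that closure at oxygen would be rapid once C9-C3 was forming, and it concluded that the path would run in one stage. The transition state should lie roughly midway, so the forecaster judged it central. The forecaster argued that an alkyne would be a poorer partner than an alkene, and that this should show in the barrier.

Now to the calculation, from the reactant end of the path onward. Barriers are counted from the complex of the two partners; unless something else is named they are given in electronic energy, in the gas phase, at B3LYP-D3(BJ)/def2-SVP. The bond orders are of Wiberg's kind, in the IAO basis and the charges are IAO charges.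

Where does the transition state lie? The transition state lies at 34% of the stretch of the path in which the bonds change. For the bonds O4-C1 and C9-C3, at 34% of the stretch of the path in which the bonds change the electronic energy at B3LYP-D3(BJ)/def2-SVP in the gas phase is 21.9 kcal/mol above the complex of the two partners, with O4-C1 at 2.35 Å (bond order 0.12), C9-C3 at 1.95 Å (0.43). The blind forecast that the transition state would be central does not hold: the two forming bonds have made 26% of their change in bond order at the transition state, on average: by that measure (under 40% early, over 60% late) it is early; where it lies on the way, in per cent of the stretch, is another measure.

How high is the barrier? The calculation gives a barrier in electronic energy above the complex of the two partners at ωB97M-V/def2-TZVP//B3LYP-D3(BJ)/def2-SVP in the gas phase that comes to 27.4 kcal/mol. The path itself has a barrier in electronic energy above the complex of the two partners at B3LYP-D3(BJ)/def2-SVP in the gas phase that comes to 21.9 kcal/mol. The blind forecast of 21.0 kcal/mol for the barrier in electronic energy above the complex of the two partners at B3LYP-D3(BJ)/def2-SVP in the gas phase was 0.9 kcal/mol too low, which counts as a hit.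

Do the two bonds change together or one after the other? C9-C3 is half changed at 39% of the stretch of the path in which the bonds change, while O4-C1 is half changed at 65% of that stretch. The blind forecast that C9-C3 would change before O4-C1 along the path holds: along the path O4-C1 lags behind C9-C3. On the shape of the path, the forecast that the path would run in one stage holds: the path has a single stage.

Next, O4-C1 and C9-C3 once more: at 76% of the stretch of the path in which the bonds change the electronic energy at B3LYP-D3(BJ)/def2-SVP in the gas phase is 0.7 kcal/mol above the complex of the two partners, with O4-C1 at 1.83 Å (bond order 0.68), C9-C3 at 1.54 Å (0.92). The point at 76% of that stretch is not the path's end: its energy stands 52.6 kcal/mol above the minimum at the product end of the path. The step has a reaction energy of -51.9 kcal/mol in electronic energy between the minima at the two ends of the path at B3LYP-D3(BJ)/def2-SVP in the gas phase.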